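Here is the problem on the board: `C[C:7](=[O:3])[NH:2][CH2:9][CH3:5]>>[CH2:5]=[CH2:9].[H]/[N:2]=[C:7](\C)[OH:3]`. How high is the barrier above the reactant, and where between the two sides does the transition state sit? We want the answer in the following convention. The energies at B97-D3/def2-mSVP are electronic energies in the gas phase, each side as the set optimised it, the molecules of a side together as one complex: the energies and the saddle point come from the data set of Grambow, Pattanaik and Green, which checked that the motion of the imaginary mode fits the bonds that change and reports no path followed down from the saddle point. Ours, at B3LYP-D3(BJ)/def2-SVP on the set's geometries, are the bond orders (Wiberg, IAO basis), the IAO charges and any energy named at that level.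

We read the structures as drawn. The reactant `[CH3:5][CH2:9][NH:2][C:7](C)=[O:3]` is an amide whose nitrogen N2 carries an ethyl group, C9 bonded to N2 and C5 at the methyl end, with H5 on C5. The products are `[CH2:5]=[CH2:9]` and `[H]/[N:2]=[C:7](\C)[OH:3]`. So O3-H5 forms, while C5-H5 and C9-N2 break. C5-C9 rises to a double bond, N2-C7 rises to a double bond, and C7-O3 drops to a single bond. The reacting atoms O3, H5, C5, C9, N2 and C7 close a ring of six atoms at the transition state.

What do we have to decide? Where does H5 stand between C5 and O3, and how long is C9-N2? The optimised saddle point has O3-H5 at 1.16 Å and C5-H5 at 1.46 Å and C9-N2 at 2.07 Å at the transition state. How far has each bond changed in bond order? On the hydrogen transfer, O3-H5 has made 65% of its change in bond order, and C5-H5 has made 67% of its change in bond order. For the bond to nitrogen, C9-N2 has made 62% of its change in bond order. On the position as a whole, the saddle point is late.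

How high is the climb? The calculation gives a 56.4 kcal/mol barrier above the reactant. And what is the reaction energy? The step has a reaction energy of 33.4 kcal/mol. For the way back there is a reverse barrier above the products' complex that comes to 22.9 kcal/mol.

The answer: a barrier of 56.4 kcal/mol above the reactant at B97-D3/def2-mSVP; a late transition state.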